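`COC(=O)C[C@@:3]1([Cl:2])[N:4]=[N:9]1>>COC(=O)C[C:3][Cl:2].[N:4]#[N:9]`

`FC(F)(F)OC[C@@:3]1([Cl:2])[N:4]=[N:9]1>>FC(F)(F)OC[C:3][Cl:2].[N:4]#[N:9]`

The two reactions drawn here belong to one class: read from left to right, each is a loss of dinitrogen from a diazirine to a carbene.

One group is swapped between these two structures, and it stands on the methylene carbon: the methoxycarbonyl member has an ester group there, attached through its carbonyl carbon, and the trifluoromethoxy member has an oxygen there, which in turn carries a carbon with three fluorines. The rest of the drawing does not differ. Each molecule is a three-membered ring made of C3, N4 and N9, with a double bond between the two nitrogens. The ring carbon C3 has four bonds: one each to N4 and N9, one to the chlorine Cl2 and one to the methylene carbon. In both reactions C3-N4 breaks and C3-N9 breaks. N4-N9, drawn double in the ring, is drawn triple in the product. The swapped group sits on neither C3 nor a nitrogen. Its methylene carbon is next to C3, so one carbon lies between the group and C3. The products are dinitrogen, made of N4 and N9, and a carbene, in which C3 has two bonds, one to Cl2 and one to the methylene carbon that carries the group.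

Both members' barriers are counted from the reactant at its lowest located minimum; which barrier is the lower is said only for gaps over 1.0 kcal/mol; the geometries come from B3LYP-D3(BJ)/def2-SVP for both levels; the numbers compared are electronic energies in the gas phase.

At B3LYP/def2-SVP one finds a barrier of 35.6 kcal/mol for the methoxycarbonyl member and of 32.3 kcal/mol for the trifluoromethoxy member, a gap of 3.3 kcal/mol with the trifluoromethoxy member as the lower.

The methoxycarbonyl member's barrier stands at 35.0 kcal/mol and the trifluoromethoxy member's at 31.8 kcal/mol at B3LYP-D3(BJ)/def2-SVP: the trifluoromethoxy member has the lower barrier, by 3.2 kcal/mol.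

The barriers move by -0.6 kcal/mol for the methoxycarbonyl member and by -0.5 kcal/mol for the trifluoromethoxy member between B3LYP/def2-SVP and B3LYP-D3(BJ)/def2-SVP; the gap between the two, counted as the trifluoromethoxy member's barrier less the methoxycarbonyl member's, changes from -3.3 kcal/mol to -3.2 kcal/mol, by 0.1 kcal/mol.

Taking the counted pairs of the class together, 102 pairs of 78 reactions, 0.5 kcal/mol is the median size of a barrier's move and 0.4 kcal/mol that of a gap's; eight of ten gaps move by 0.7 kcal/mol or less; 61 of the pairs have a gap that is called at B3LYP/def2-SVP: at B3LYP-D3(BJ)/def2-SVP the order is kept in 55 of these, turned round in none and too close to call in 6; the count takes in this pair too.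

If a further pair of this class is in question, the estimate of the gap at B3LYP-D3(BJ)/def2-SVP is the gap at B3LYP/def2-SVP, to within 0.7 kcal/mol in eight cases of ten; the barriers themselves move somewhat further: 0.5 kcal/mol in the median against 0.4 kcal/mol, less than twice as far; these numbers are on the change of level alone, not on how true either level is.

This pair's gap moves by 0.1 kcal/mol, within the allowance of 0.7 kcal/mol; the pair's order holds: the trifluoromethoxy member has the lower barrier at B3LYP/def2-SVP and at B3LYP-D3(BJ)/def2-SVP.

How often such an estimate holds was counted on some computed cases of the class; for further cases it may hold less often.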